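A: The reaction as drawn is `FC(F)[C:7]1=[CH:11][CH2:1][CH:2]=[CH:4][CH2:10]1>>FC(F)[c:7]1[cH:11][cH:1][cH:2][cH:4][cH:10]1.[H][H]`. Start with the reactant: a six-membered carbon ring with the difluoromethyl group on C7. C7 carries a drawn double bond to C11, and its other ring neighbour is C10.

B: Where are the saturated positions?

A: There are two methylene carbons, C1 and C10. C10 is bonded directly to C7, the carbon with the group. C1 is bonded to C11 and C2.

B: And the second double bond?

A: It joins C2 and C4, and neither of them bears a substituent. C2 is bonded to C1, and C4 is bonded to C10. Each methylene carbon therefore stands between two carbons of drawn double bonds.

B: How are C1 and C10 placed relative to each other?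

A: They are three ring bonds apart each way round, through C11 and C7 on one side and through C2 and C4 on the other.

B: What leaves the ring?

A: One hydrogen from each methylene carbon: H1 from C1 and H10 from C10. H1-C1 breaks, C10-H10 breaks and H1-H10 forms, so two bonds break and one forms. The products are `FC(F)c1ccccc1` and `[H][H]`.

B: Does anything change in the difluoromethyl group?

A: Nothing, as drawn. It stays on C7, and C1 and C10 each keep one hydrogen.

B: Then what happens to the ring bonds?

A: The product ring is a benzene ring. C1-C11, C1-C2, C7-C10 and C10-C4 are drawn single in the reactant, and each gains double-bond character. C11-C7 and C4-C2 are drawn double in the reactant, and they end up as bonds of that same benzene ring.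

B: What does this step cost?

A: Energies are electronic, at B3LYP-D3(BJ)/def2-SVP; the barrier is counted from the minimum at the reactant end of the path; each number in a solvent rests on single points at the gas-phase geometries and is set against the gas phase; 0.5 kcal/mol or less counts as about the same. The calculation finds a barrier of 48.1 kcal/mol in the gas phase.

B: None of the four media moves the barrier by more than 0.5 kcal/mol: acetonitrile down 0.5 in the conductor-like model and down 0.2 in SMD, toluene down 0.3 and up 0.1: all four count as about the same as in the gas phase.

A: Charges are IAO charges.

B: The named atoms are the ring carbons C1, C2, C4, C7, C10 and C11 and the hydrogens H1 and H10: H1-C1 and C10-H10 break, H1-H10 forms, and the ring bonds between those carbons change order.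

A: Signs aside, the named atoms bear 0.37 e less charge at the transition state than at the reactant end of the path.

B: Of every 100 of the 7,221 steps computed alike whose named atoms bear over 0.10 e less charge, signs aside, at the transition state, acetonitrile in the conductor-like model lowers the barrier in 31, leaves it about the same in 37 and raises it in 32: this step is one of the 37 with about the same barrier; in SMD acetonitrile leaves this step's barrier about the same.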